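Start with what is drawn. The diene `[CH2:1]=[CH:5]/[CH:3]=[CH:7]/Br` carries a bromine on one terminal carbon, C7, while its other end, C1, is a plain methylene. The alkene partner `[CH2:9]=[CH:4]C(=O)N(C)C` has the dimethylamide carbonyl on C4, and C9 is its free methylene end. In the product `CN(C)C(=O)[C@@H]1CCC=C[C@@H]1Br` the bromine-bearing carbon and the amide-bearing carbon are neighbours in a six-membered ring.

The bookkeeping is quickly done. C1-C9 forms and C7-C4 forms. C1-C5 drops to a single bond, C3-C7 drops to a single bond, and C9-C4 drops to a single bond. C5-C3 rises to a double bond. At the saddle point the reacting atoms make a ring of six, and the arrangement is endo, with the amide carbonyl s-cis to the reacting C9-C4 double bond.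

How high should the climb be? The forecaster reasoned that the amide pulls electrons only weakly next to an aldehyde or an ester. It reasoned that the two partners would therefore be polarised only mildly. The forecaster thought that the two methyl groups on nitrogen and the bromine next to one of the new bonds would add some cost to the approach. From this one would expect a barrier somewhat above that of a strongly activated alkene. For the overall energy, the forecaster argued that two pi bonds are traded for two sigma bonds, so the reaction should release a good deal of energy.

Before any number, the convention: energies are given in electronic energy at ωB97M-V/def2-TZVP//B3LYP-D3(BJ)/def2-SVP in the gas phase, unless something else is named, and a barrier is counted from the separated molecules. For this saddle point the calculation finds a barrier of 15.4 kcal/mol in electronic energy above the separated molecules at ωB97M-V/def2-TZVP//B3LYP-D3(BJ)/def2-SVP in the gas phase. On the height of the climb, the blind forecast of 22.0 kcal/mol for the barrier in electronic energy above the separated molecules at ωB97M-V/def2-TZVP//B3LYP-D3(BJ)/def2-SVP in the gas phase came out 6.6 kcal/mol too high. The ring closure as a whole comes with a reaction energy of -48.7 kcal/mol in electronic energy between the separate, relaxed molecules of the two sides at ωB97M-V/def2-TZVP//B3LYP-D3(BJ)/def2-SVP in the gas phase. The blind forecast of -36.0 kcal/mol for the reaction energy in electronic energy between the separate, relaxed molecules of the two sides at ωB97M-V/def2-TZVP//B3LYP-D3(BJ)/def2-SVP in the gas phase came out 12.7 kcal/mol too high.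

That barrier is one of several that can be quoted for the same geometry. Side by side, keeping the structures of the saddle point and of the minima on both sides as B3LYP-D3(BJ)/def2-SVP gave them, the barrier in electronic energy above the separated molecules in the gas phase is 7.9 kcal/mol at B3LYP-D3(BJ)/def2-SVP, 8.4 kcal/mol at B3LYP-D3(BJ)/6-31G(d), 12.5 kcal/mol at B3LYP-D3(BJ)/def2-TZVP, 6.4 kcal/mol at PBE0-D3(BJ)/def2-SVP and 15.4 kcal/mol at ωB97M-V/def2-TZVP. Each can be set against the level that produced the geometry. With the other small basis, going from B3LYP-D3(BJ)/def2-SVP to B3LYP-D3(BJ)/6-31G(d)//B3LYP-D3(BJ)/def2-SVP, in electronic energy in the gas phase, moves the barrier, counted from the separated molecules, by 0.4 kcal/mol, which counts as about the same. With the triple-zeta basis, going from B3LYP-D3(BJ)/def2-SVP to B3LYP-D3(BJ)/def2-TZVP//B3LYP-D3(BJ)/def2-SVP, in electronic energy in the gas phase, raises the barrier, counted from the separated molecules, by 4.6 kcal/mol. With the other functional, going from B3LYP-D3(BJ)/def2-SVP to PBE0-D3(BJ)/def2-SVP//B3LYP-D3(BJ)/def2-SVP, in electronic energy in the gas phase, lowers the barrier, counted from the separated molecules, by 1.6 kcal/mol.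

Then the surroundings, toluene to begin with: going from the gas phase to a conductor-like polarizable continuum model of toluene at B3LYP-D3(BJ)/def2-SVP, in electronic energy, moves the barrier, counted from the separated molecules, by 0.9 kcal/mol, which counts as about the same. In the second model of the same solvent, going from the gas phase to the SMD (solvation model based on density) continuum model of toluene at B3LYP-D3(BJ)/def2-SVP, in electronic energy, raises the barrier, counted from the separated molecules, by 1.1 kcal/mol. For acetonitrile, going from the gas phase to a conductor-like polarizable continuum model of acetonitrile at B3LYP-D3(BJ)/def2-SVP, in electronic energy, raises the barrier, counted from the separated molecules, by 1.6 kcal/mol. In its density-based counterpart, going from the gas phase to the SMD (solvation model based on density) continuum model of acetonitrile at B3LYP-D3(BJ)/def2-SVP, in electronic energy, raises the barrier, counted from the separated molecules, by 1.4 kcal/mol.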